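I start with the drawing: `[CH:2]#[N+:4][S-:7].C[C:8](C)=[CH:1]c1cccc(Cl)c1>>C[C:8]1(C)[CH:2]=[N:4][S:7][C@H:1]1c1cccc(Cl)c1`. The small partner, `[CH:2]#[N+:4][S-:7]`, is a chain of three heavy atoms. C2 at one end carries one hydrogen, N4 in the middle has a formal plus charge and a triple bond to C2, and S7 at the other end has a formal minus charge and no substituent. The other partner, `C[C:8](C)=[CH:1]c1cccc(Cl)c1`, has one carbon-carbon double bond with two different ends. C8 carries two methyl groups and no hydrogen. C1 carries one hydrogen and a phenyl ring with a chlorine meta to the point of attachment.

The chain has two open ends and the double bond offers two carbons, so a ring can close. The product `C[C:8]1(C)[CH:2]=[N:4][S:7][C@H:1]1c1cccc(Cl)c1` shows which way round the partners meet: C2 is joined to C8, the carbon with the two methyl groups, and S7 is joined to C1, the carbon with the aryl ring. Counted around, the product holds a five-membered ring of three carbons, one nitrogen and one sulfur. Two bonds form in the same step, C2-C8 and S7-C1. The triple bond C2-N4 is a double bond in the product, and C8-C1 drops to a single bond. The formal charges on N4 and S7 are gone as drawn. C8 now has four carbon neighbours, and C1 bears four different groups: S7, C8, hydrogen and the aryl ring. How high is the barrier to this ring closure?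

No structure was relaxed in a solvent: each number there rests on single points at the gas-phase geometries and is set against the gas phase; energies are electronic, at B3LYP-D3(BJ)/def2-SVP, the barrier counted from the complex of the two partners; 0.5 kcal/mol or less counts as about the same. The calculation gives this ring closure a barrier of 13.8 kcal/mol in the gas phase. In the conductor-like model acetonitrile raises the barrier by 0.1 kcal/mol and toluene raises it by 0.1 kcal/mol: both count as about the same as in the gas phase. C1 and C8 are the two ends of the one double bond in `C[C:8](C)=[CH:1]c1cccc(Cl)c1`, and the aryl ring stays intact in the product. In SMD acetonitrile leaves the barrier unchanged to the tenth of a kcal/mol and toluene raises it by 0.4 kcal/mol: both count as about the same as in the gas phase. C2 and S7 are the two ends of the chain in `[CH:2]#[N+:4][S-:7]`, and N4 stands between them in the ring of the product. For each solvent the two continuum models, the conductor-like one and SMD, give barriers within 0.5 kcal/mol of each other. By charge is meant the IAO charge. As drawn, C2, N4 and S7 are the carbon, nitrogen and sulfur of the three-atom chain, C8 is the double-bond carbon with the two methyl groups and C1 the one with the aryl ring; C2-C8 and S7-C1 are the new bonds, C2-N4 goes from triple to double, and C8-C1 drops to a single bond. Signs aside, the labelled atoms bear about as much charge at the transition state as at the reactant end of the path. Take 100 steps computed alike whose labelled atoms bear about as much charge, signs aside, at the transition state: acetonitrile in the conductor-like model lowers the barrier in 46 of them, leaves it about the same in 36 and raises it in 18; this step is among the 36 with about the same barrier; in SMD acetonitrile leaves this step's barrier about the same.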